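Start with the ring of six atoms in which the bonds change, and take the step as drawn: `CO[C:5]([O:4][C@@H:8](c1cccc([N+](=O)[O-])c1)[CH:1]=[CH2:9])=[CH2:6]>>CO[C:5](=[O:4])[CH2:6][CH2:9]/[CH:1]=[CH:8]\c1cccc([N+](=O)[O-])c1`. Walk round that ring: O4, C5, C6, C9, C1, C8. In the reactant, O4 is bonded to both C5 and C8, C5 is doubly bonded to C6, and C1 is doubly bonded to C9. What has to happen? C6-C9 forms and O4-C8 breaks. C5-O4 rises to a double bond, and C6-C5 drops to a single bond. C8-C1 gains double-bond character, and C1-C9 drops to a single bond. The step drawn here, read from left to right, is a Claisen-type [3,3]-sigmatropic rearrangement of an allyl vinyl or allyl aryl ether, sulfide or amine. At the saddle point these six atoms lie roughly as in the chair form of cyclohexane.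

So how high is the barrier? Which number do you quote, when one saddle point carries several? And from where do you count? Fix the convention: what follows is electronic energy at ωB97M-V/def2-TZVP on geometries from B3LYP-D3(BJ)/def2-SVP in the gas phase, with each barrier counted from the reactant at its lowest located minimum, wherever nothing else is named. The calculation gives a barrier of 26.3 kcal/mol above the reactant at its lowest located minimum, in electronic energy at ωB97M-V/def2-TZVP//B3LYP-D3(BJ)/def2-SVP in the gas phase.

Now go through the kinds of energy. Next on the ladder is a barrier of 25.1 kcal/mol above the reactant at its lowest located minimum, in electronic energy with zero-point energy at ωB97M-V/def2-TZVP//B3LYP-D3(BJ)/def2-SVP in the gas phase. Then comes a barrier of 24.9 kcal/mol above the reactant at its lowest located minimum, in enthalpy at ωB97M-V/def2-TZVP//B3LYP-D3(BJ)/def2-SVP in the gas phase. What is a free energy of activation? It is the difference between the saddle point and the starting minimum, at a stated temperature and standard state, and it is the quantity that enters the rate of a step. The first such value is a barrier of 26.0 kcal/mol above the reactant at its lowest located minimum, in free energy (harmonic, 1 atm) at ωB97M-V/def2-TZVP//B3LYP-D3(BJ)/def2-SVP in the gas phase. Change the treatment of the low modes, and you arrive at a barrier of 25.6 kcal/mol above the reactant at its lowest located minimum, in free energy (low modes after Grimme, 1 atm) at ωB97M-V/def2-TZVP//B3LYP-D3(BJ)/def2-SVP in the gas phase. Now change the standard state of the first value: you have a barrier of 26.0 kcal/mol above the reactant at its lowest located minimum, in free energy (harmonic, 1 M) at ωB97M-V/def2-TZVP//B3LYP-D3(BJ)/def2-SVP in the gas phase. The same change to the second value leaves a barrier of 25.6 kcal/mol above the reactant at its lowest located minimum, in free energy (low modes after Grimme, 1 M) at ωB97M-V/def2-TZVP//B3LYP-D3(BJ)/def2-SVP in the gas phase.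

From where is the count made? Every value so far shares the zero named at the outset. A second zero is the minimum at the reactant end of the path. That zero gives a barrier of 17.2 kcal/mol above the minimum at the reactant end of the path, in electronic energy at ωB97M-V/def2-TZVP//B3LYP-D3(BJ)/def2-SVP in the gas phase.

Where does the step lead? The step has a -45.6 kcal/mol reaction energy between the minima at the two ends of the path, in electronic energy at ωB97M-V/def2-TZVP//B3LYP-D3(BJ)/def2-SVP in the gas phase. It also has a -45.9 kcal/mol reaction energy between the minima at the two ends of the path, in electronic energy at B3LYP-D3(BJ)/def2-SVP in the gas phase.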